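The forecaster in this case had before it the two structures, the bonds that change, the level, the medium and the question asked; it had no number from the calculation. The step drawn here, read from left to right, is a 1,3-dipolar cycloaddition of an azomethine ylide to an alkene. Partner A is `[CH2-:6]/[N+:7](C)=[CH:9]/C(C)=O`, which bears C6, N7 and C9, and partner B is `[CH2:1]=[CH:2]C(N)=O`, which bears C1 and C2.

The drawing alone settles a good deal. In partner A the chain runs from the methylene end C6 through N7, which carries a methyl group, to C9, which carries the acetyl group. In partner B the amide group stands on C2, and C1 is the unsubstituted end of the carbon-carbon double bond. Two bonds form, C9-C1 and C6-C2, and C1-C2 and N7-C9 each drop to a single bond. The product as drawn holds a five-membered ring with one nitrogen atom. The path examined in this case runs through an exo transition state.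

From these structures the forecaster reasoned that the acetyl group on C9 would lower the reactivity of partner A somewhat. It reasoned that the amide group on C2 would polarise partner B and make C1 the more electrophilic end. The forecaster thought that a good match of frontier orbitals would keep the barrier above the complex down. Both forming bonds were expected to be long at the transition state. C9-C1 should be the shorter of the two because C1 should be the more electrophilic carbon and C9 should carry useful frontier-orbital coefficient. C6-C2 would be the longer one because it would point at the substituted carbon. The forecaster concluded that long forming bonds and reactant-like partners would mean an early transition state.

The calculation locates a saddle point with a single imaginary frequency of 286i cm-1, and the path has a single stage. Both forming bonds take part in that motion: C9-C1 makes up 54% of the stretching of the two forming bonds in the imaginary mode, and C6-C2 makes up 46% of the stretching of the two forming bonds in the imaginary mode.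

At the acetyl-bearing carbon the optimised structure has C9-C1 measuring 2.27 Å at the transition state. The forecast of 2.22 Å for C9-C1 is 0.05 Å shorter than the calculated value and counts as a hit. At the amide-bearing carbon the same structure has C6-C2 measuring 2.46 Å. The forecast of 2.30 Å for C6-C2 is 0.16 Å shorter than the calculated value. Set side by side, C9-C1 at the transition state, 2.27 Å, is shorter than C6-C2, 2.46 Å. The path ends with C9-C1 measuring 1.56 Å at the product end of the path and C6-C2 measuring 1.58 Å.

Distances are one measure of a changing bond, and electron counts are another. For these, by bond order is meant the Wiberg bond order in the IAO basis, by charge the IAO charge, at B3LYP-D3(BJ)/def2-SVP. The saddle point carries a C9-C1 bond order of 0.33 at the transition state and a C6-C2 bond order of 0.24. Within the partners, the bonds already present carry a C1-C2 bond order of 1.55 and a C6-N7 bond order of 1.42. Expressed as progress, C9-C1 has made 30% of its change in bond order, and C6-C2 has made 22% of its change in bond order. On average the two forming bonds stand at 26% of their change in bond order. The blind forecast that the transition state would be early holds: the transition state is early.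

The same structure also tells where electrons have gone between the two molecules: partner A has given up 0.18 e of charge at the transition state, and partner B has taken up 0.18 e of charge at the transition state. Between the frontier orbitals of the separate partners, the gap from the HOMO of partner B to the LUMO of partner A at B3LYP-D3(BJ)/def2-SVP, 5.4 eV, is larger than the gap from the HOMO of partner A to the LUMO of partner B at B3LYP-D3(BJ)/def2-SVP, 4.2 eV.

That leaves the energy of the step. For what comes now, energies are given in electronic energy at ωB97M-V/def2-TZVP//B3LYP-D3(BJ)/def2-SVP in the gas phase, unless something else is named, and a barrier is counted from the complex of the two partners. Bringing the first molecule to the geometry of the saddle point requires 7.9 kcal/mol of electronic energy to distort partner A into its transition-state shape at B3LYP-D3(BJ)/def2-SVP in the gas phase. The second molecule requires 5.9 kcal/mol of electronic energy to distort partner B into its transition-state shape at B3LYP-D3(BJ)/def2-SVP in the gas phase. Against these two costs stands an electronic interaction energy of -19.9 kcal/mol between the two distorted partners at the transition state at B3LYP-D3(BJ)/def2-SVP in the gas phase. The step as a whole comes with a reaction energy in electronic energy between the minima at the two ends of the path at ωB97M-V/def2-TZVP//B3LYP-D3(BJ)/def2-SVP in the gas phase that comes to -48.7 kcal/mol. The height of the saddle point comes out as a 3.5 kcal/mol barrier in electronic energy above the complex of the two partners at ωB97M-V/def2-TZVP//B3LYP-D3(BJ)/def2-SVP in the gas phase. The blind forecast of 13.5 kcal/mol for the barrier in electronic energy above the complex of the two partners at ωB97M-V/def2-TZVP//B3LYP-D3(BJ)/def2-SVP in the gas phase lies 10.0 kcal/mol over the calculated value.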